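What can be read off the drawings before any number is trusted? Ethane, `C[CH3:4]`, offers a methyl-bearing carbon C4 with its hydrogen H4. The other reactant, `[H]/N=[C:3](/C)[N:2](C)C`, has a carbon C3 that carries a methyl group, a double bond to an imine nitrogen, and the nitrogen N2 with its two methyl groups. The products are `C[NH:2]C` and `[H]/N=[C:3](/C)[CH2:4]C`. Two bonds form: C3-C4 forms and N2-H4 forms. Two bonds break: C4-H4 breaks and N2-C3 breaks. The reacting atoms H4, N2, C3 and C4 make a ring of four atoms at the transition state.

What would one say without a computer? The forecaster reasoned that nothing helps ethane give up its hydrogen. It reasoned that a four-membered arrangement should be costly, so a very large barrier was expected. The forecaster argued that a light hydrogen sitting between C4 and N2 should be taken up readily by the nitrogen lone pair. It thought that C4 would have to reorient toward C3, so the carbon-carbon contact was expected to be the less developed of the two forming bonds.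

The saddle point and the energies are the RGD1 data set's: electronic energies at B3LYP-D3/TZVP in the gas phase, each side as the set optimised it, each molecule on its own. The set assigned the saddle point to this reaction with a trained classifier and reports no path followed from it at a DFT level. Bond orders (Wiberg, IAO basis) and IAO charges are ours, at B3LYP-D3(BJ)/def2-SVP on the set's geometries.

How long are the four bonds at the saddle point? The optimised structure shows 2.39 Å for C3-C4 and 1.08 Å for N2-H4 and 1.83 Å for C4-H4 and 1.59 Å for N2-C3 at the transition state. On the carbon-carbon distance: the forecast of 2.20 Å for C3-C4 is 0.19 Å shorter than the calculated value. The forecast of 1.25 Å for N2-H4 is 0.17 Å longer than the calculated value.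

Lengths of unlike bonds are hard to set against each other. What do the bond orders say? For the forming pair, the bond order of C3-C4 at the transition state, 0.28, is smaller than that of N2-H4, 0.68. For the breaking pair, the bond order of C4-H4 at the transition state, 0.16, is smaller than that of N2-C3, 0.78. As shares of each bond's own change, C3-C4 has made 28% of its change in bond order at the transition state, and N2-H4 has made 74% of its change in bond order. The two forming bonds side by side: the blind forecast that N2-H4 would be further along than C3-C4 at the transition state holds: at the transition state, C3-C4 is less advanced than N2-H4. The breaking bonds come next: C4-H4 has made 84% of its change in bond order at the transition state, and N2-C3 has made 33% of its change in bond order. Where does that put the saddle point between the two sides? On average the four forming and breaking bonds stand at 55% of their change in bond order, and the saddle point is central.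

How high is the climb? The calculation finds an 82.6 kcal/mol barrier above the separate reactants. As to that height, the blind forecast of 95.0 kcal/mol for the barrier lies 12.4 kcal/mol over the calculated value. How do the two sides compare? The products stand at a reaction energy that comes to 8.5 kcal/mol. The way back then has a reverse barrier of 74.1 kcal/mol above the separate products.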